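`C=[C:3](N)[N:2](N)[C:1](=O)[O:8]C`

Let us begin with what the two reactions share. In both, the reactant has N2 bonded to the vinyl carbon C3 and to the carbonyl carbon C1, and C1 carries O8. In both, the reacting atoms N2, C3, O8 and C1 form a ring of four atoms at the transition state. C3-O8 forms, N2-C3 breaks and C1-O8 breaks, and the products are an enol-type fragment holding C3 and O8 and the isocyanate `NN=C=O`. Here is the methyl case written out: `C=[C:3](N)[N:2](N)[C:1](=O)[O:8]C>>C=[C:3](N)[O:8]C.N[N:2]=[C:1]=O`.

What is changed? Only the group on O8: methyl in `C=[C:3](N)[N:2](N)[C:1](=O)[O:8]C`, hydrogen in `C=[C:3](N)[N:2](N)[C:1](=O)[OH:8]`. Where does it sit? Directly on a reacting atom, the one that gives up its bond to C1 and takes up a bond to C3. That leaves you with questions. How high is each barrier? How far has each bond at O8 come at the saddle point? What charge does O8 carry there?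

A word on conventions before any number: energies are given in electronic energy at B3LYP-D3/TZVP in the gas phase, unless something else is named, and a barrier is counted from the reactant as the data set optimised it on its own. The energies are the RGD1 data set's own, at B3LYP-D3/TZVP; the set assigned each saddle point to its reaction with a trained classifier and reports no path followed from any of them at a DFT level; bond orders and charges are ours, at B3LYP-D3(BJ)/def2-SVP on the data set's geometries. Now the barriers: from the hydrogen member to the methyl member the barrier in electronic energy at B3LYP-D3/TZVP in the gas phase (above the reactant as the data set optimised it on its own) goes down by 2.5 kcal/mol, from 73.2 kcal/mol to 70.7 kcal/mol.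

Turn to the two saddle points, and note that bond orders are Wiberg bond orders in the IAO basis and charges are IAO charges, at B3LYP-D3(BJ)/def2-SVP on the data set's geometries. The changed group stands on O8. The bond to ask about next is the new one, C3-O8. How far has it come? In the calculation, the share of its change in bond order that C3-O8 has made at the transition state of the hydrogen member, 28%, is smaller than that at the transition state of the methyl member, 34%. And beside the breaking bond at the same carbon? For methyl, at the transition state of the methyl member, C3-O8 is less advanced than N2-C3, and N2-C3 is further along than C1-O8 at the transition state of the methyl member. For hydrogen, at the transition state of the hydrogen member, N2-C3 is further along than C3-O8, and at the transition state of the hydrogen member, N2-C3 is further along than C1-O8.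

What about the charges? On the substituted atom itself, the charge on O8 at the transition state of the methyl member, -0.30 e, is more positive than that at the transition state of the hydrogen member, -0.47 e. On the nitrogen that goes into the isocyanate, the charge on N2 at the transition state of the hydrogen member, -0.37 e, is more negative than that at the transition state of the methyl member, -0.34 e. For the remaining quantities, the two members are about the same in the share of its change in bond order that N2-C3 has made, the share of its change in bond order that C1-O8 has made, the charge on C3 and the charge on C1, all at the transition state. As to position, the transition state is central in both members.

Finally, where does the step come out in energy? Computed for both, the reaction energy in electronic energy at B3LYP-D3/TZVP in the gas phase (between the molecules of the two sides, each as the data set optimised it on its own) for the hydrogen member, 27.9 kcal/mol, and that for the methyl member, 28.6 kcal/mol, are about the same.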